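We begin at the reactant end of the path, before any bond has started to change. The step as drawn runs `CC(C)/[CH:3]=[S+:9]/[O-:2].C[C:7](c1ccco1)=[CH2:6]>>CC(C)[C@H:3]1[S:9][O:2][CH2:6][C@:7]1(C)c1ccco1`. The step drawn here, read from left to right, is a 1,3-dipolar cycloaddition of a sulfine (a thiocarbonyl oxide) to an alkene.

What does the sulfine bring? The sulfine is `CC(C)/[CH:3]=[S+:9]/[O-:2]`. Its carbon, C3, carries one hydrogen and an isopropyl group, and a double bond joins it to S9. S9 bears a formal positive charge and is joined by a single bond to O2, which bears a formal negative charge. The three atoms make a chain, with C3 at one end and O2 at the other.

What does the alkene bring? The alkene is `C[C:7](c1ccco1)=[CH2:6]`. C6 is a methylene end with two hydrogens. C7, at the other end of the double bond, has no hydrogen: it carries a methyl group and a furan ring, joined through the ring carbon next to the ring oxygen. The furan ring therefore stands directly on C7.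

Which new bonds form? Two bonds form, C3-C7 and O2-C6. The carbon end of the sulfine joins the alkene carbon that carries the methyl group and the furan ring, and the oxygen end of the sulfine joins the methylene end.

What becomes of the bonds already there? C3-S9 drops to a single bond, and C7-C6 drops to a single bond. S9-O2 is drawn as a single bond on both sides of the reaction. The formal charges on S9 and O2 are gone from the drawn product.

What does the product look like? The product is `CC(C)[C@H:3]1[S:9][O:2][CH2:6][C@:7]1(C)c1ccco1`. C3, S9, O2, C6 and C7 are closed into one ring, in which the sulfur and the oxygen are neighbours. C3 keeps its hydrogen and its isopropyl group. C7 now has four carbon neighbours: C3, C6, the methyl carbon and the furan carbon. C3 and C7 are both drawn as stereocentres.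

What lies between the two ends? At the saddle point the reacting atoms form a ring of five atoms, and the transition state is endo. Endo and exo go by the alkene's methyl group here, and not by its aryl group. The path runs from that saddle point down to both ends.

How far a bond has come means the share that it has made of its change in Wiberg bond order between the path's two ends; energies are electronic, at B3LYP-D3(BJ)/def2-SVP, in the gas phase, counted from the complex of the two partners. The barrier comes to 17.7 kcal/mol, the reaction energy to -25.6 kcal/mol. At the saddle point C3-C7 measures 2.36 Å (bond order 0.31) and O2-C6 measures 1.96 Å (bond order 0.44).

39%: so far, on the mean, the two forming bonds have come at the saddle point; over 299 steps of the class, computed alike, the median is 37%, and the middle eight tenths run from 33% to 39%: this step lies at the upper edge of that span, within a point of its end. Cut in two at their median reaction energy, -30.6 kcal/mol, these steps part so: the more downhill half has its saddle points at a median of 36%, the other half at 38%: in this class the bonds have come less far at the saddle points of the more downhill steps; this step is of the less downhill half. From class to class: of the 87 classes computed alike, the third whose median reaction energies are the most downhill (-107.9 kcal/mol to -31.5 kcal/mol) has its classes' saddle points at a median of 27%, the middle third 39%, the third at the uphill end (-9.5 kcal/mol to +39.7 kcal/mol) 51%; this step's class, at -30.6 kcal/mol, is of the middle third; for related steps textbooks know this direction, the more downhill the earlier the saddle point, as the Hammond postulate. Eight of ten or more of the steps of this step's class keep within 4 points of its median; allow for as much on a next step of the class; less far the more downhill that next step is. The def2-SVP basis is too small for the bonds of oxidised sulfur. On the same geometries the more reliable ωB97M-V/def2-TZVP gives this step a barrier of 27.0 kcal/mol and a reaction energy of -21.7 kcal/mol. At ωB97M-V/def2-TZVP the median reaction energy for this step's class would be about -27 kcal/mol in place of -30.6 kcal/mol.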